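The cyano member: `C[C:2]([CH3:5])=[CH:3][CH-:1][N+:10]#[C:4]C#N>>C[C:2](=[CH2:5])/[CH:3]=[CH:1]\[N:10]=[CH:4]\C#N`. The 1,3-dioxolan-2-yl member: `C[C:2]([CH3:5])=[CH:3][CH-:1][N+:10]#[C:4]C1OCCO1>>C[C:2](=[CH2:5])/[CH:3]=[CH:1]\[N:10]=[CH:4]\C1OCCO1`. One class holds both reactions shown: taken from left to right as drawn, either one is a [1,6] shift of hydrogen from a methyl group, cis to the dipole on the far carbon of the vinyl group, to the nitrile carbon of a C-vinyl nitrile ylide, giving a 2-azatriene.

One group is swapped between the two structures, the one on C4: the cyano member carries a cyano group there, and the 1,3-dioxolan-2-yl member carries a 1,3-dioxolan-2-yl ring, attached through the ring carbon that stands between its two oxygens. On the left-hand side of each reaction stands the ylide. C2 bears two methyl groups, one of them made up of C5 and its hydrogens, H5 among them, and C2 is double-bonded to C3. C3 is joined to C1, which carries the negative formal charge. C1 is joined to N10, which carries the positive formal charge and a triple bond to C4. On the right-hand side stands an uncharged open chain. The bond changes are the same in both reactions. H5-C4 forms and H5-C5 breaks. C5-C2 rises to a double bond, C3-C1 rises to a double bond, and C2-C3 drops to a single bond. The triple bond between nitrogen and carbon is a double bond on the right-hand side. On each side the changed group sits directly on C4, an atom whose bonds change.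

A reaction energy is, for both members, the difference between the reactant and the product, each at its lowest located minimum, left-hand side subtracted from right-hand side; gas phase and electronic energy are common to the four reaction energies; the same structures, those optimised at B3LYP-D3(BJ)/def2-SVP, are used at both levels; reaction energies are ranked with their signs, the more negative being the lower, and not ranked at 1.0 kcal/mol or less apart. Taken at M06-2X/def2-TZVP, the reaction energy is -24.0 kcal/mol in the cyano member's case and -22.7 kcal/mol in the 1,3-dioxolan-2-yl member's: a difference of 1.3 kcal/mol, and the cyano member lies lower. At ωB97M-V/def2-TZVP the cyano member shows a reaction energy of -24.8 kcal/mol, the 1,3-dioxolan-2-yl member one of -24.0 kcal/mol: too close to call, the difference being 0.8 kcal/mol. The difference, the 1,3-dioxolan-2-yl member's reaction energy less the cyano member's, is itself a reaction energy: that of a formal exchange, the 1,3-dioxolan-2-yl member's reaction run forwards and the cyano member's run backwards. From M06-2X/def2-TZVP to ωB97M-V/def2-TZVP, -0.8 kcal/mol is the shift of the cyano member's reaction energy and -1.3 kcal/mol that of the 1,3-dioxolan-2-yl member's: the difference goes from +1.3 kcal/mol to +0.8 kcal/mol, a change of 0.5 kcal/mol. Within the class (123 counted pairs from 113 reactions), the median shift of a reaction energy is 1.0 kcal/mol in size, the median change of a difference 0.4 kcal/mol; eight in ten differences change by 0.6 kcal/mol or less; a lower member can be named at M06-2X/def2-TZVP in 85 pairs: at ωB97M-V/def2-TZVP the same member is lower in 70, the other in none, and the call is too close in 15; this pair is one of the pairs counted for the class. If a pair is a new one of this class, the difference at M06-2X/def2-TZVP is kept as the estimate at ωB97M-V/def2-TZVP, with 0.6 kcal/mol either way covering eight cases out of ten; of the 85 ranked pairs the ranking survives in 70; a difference changes by 0.4 kcal/mol in the median, a reaction energy on its own shifts by 1.0 kcal/mol: at least twice as much; the counts compare one setting with the other and give no verdict on either level. Carried over unchanged, this pair's difference would be off by 0.5 kcal/mol, within the 0.6 kcal/mol allowed; the ranking that can be given at M06-2X/def2-TZVP, with the cyano member lower, is too close to call at ωB97M-V/def2-TZVP.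

How often such an estimate holds was counted on some computed cases of the class; for further cases it may hold less often.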